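Which bonds have to change in `C[C:5]([N+](=O)[O-])=[CH2:1].Clc1ccc([C:7](=[O:6])[O:10][OH:4])cc1>>C[C@:5]1([N+](=O)[O-])[CH2:1][O:4]1.Clc1ccc([C:7]([OH:6])=[O:10])cc1`? C1-O4 forms, C5-O4 forms and H4-O6 forms, while O4-H4 and O4-O10 break. In the alkene, C1-C5 drops to a single bond. On the other partner, C7-O6 drops to a single bond and O10-C7 rises to a double bond. C5 carries a methyl group and a nitro group, and C1 is a methylene end. The product `C[C@]1([N+](=O)[O-])CO1` is drawn with a three-membered ring holding one oxygen, and `O=C(O)c1ccc(Cl)cc1` is the carboxylic acid left behind.

The step drawn here, read from left to right, is an epoxidation of an alkene by a peracid (the Prilezhaev reaction).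

What must be known before any barrier can be quoted? First, the structures behind it. The saddle point and the minima on both sides were optimised at B3LYP-D3(BJ)/def2-SVP, and every other level here is a single point on those structures. Two questions stay open: how high is the barrier, and how far does its number differ from level to level?

Throughout, energies are given in electronic energy at B3LYP-D3(BJ)/def2-SVP in the gas phase, unless something else is named, and a barrier is counted from the separated molecules. For the level that located the saddle point, the calculation gives a 16.1 kcal/mol barrier above the separated molecules, in electronic energy at B3LYP-D3(BJ)/def2-SVP in the gas phase. Across the whole step, the same level yields a reaction energy of -48.2 kcal/mol between the separate, relaxed molecules of the two sides, in electronic energy at B3LYP-D3(BJ)/def2-SVP in the gas phase.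

What does B3LYP/6-31G(d) give on these structures? Its single point yields an 18.8 kcal/mol barrier above the separated molecules, in electronic energy at B3LYP/6-31G(d)//B3LYP-D3(BJ)/def2-SVP in the gas phase. For the two sides of the step it has a reaction energy of -46.0 kcal/mol between the separate, relaxed molecules of the two sides, in electronic energy at B3LYP/6-31G(d)//B3LYP-D3(BJ)/def2-SVP in the gas phase. How large is the shift? With B3LYP-D3(BJ)/def2-SVP as the reference, B3LYP/6-31G(d)//B3LYP-D3(BJ)/def2-SVP gives a barrier, counted from the separated molecules, that is 2.7 kcal/mol higher, in electronic energy in the gas phase.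

Next, B3LYP-D3(BJ)/def2-TZVP differs from the reference in its basis set alone. What stands there is a 17.9 kcal/mol barrier above the separated molecules, in electronic energy at B3LYP-D3(BJ)/def2-TZVP//B3LYP-D3(BJ)/def2-SVP in the gas phase. The two sides are separated by a reaction energy of -45.2 kcal/mol between the separate, relaxed molecules of the two sides, in electronic energy at B3LYP-D3(BJ)/def2-TZVP//B3LYP-D3(BJ)/def2-SVP in the gas phase. And the shift? With B3LYP-D3(BJ)/def2-SVP as the reference, B3LYP-D3(BJ)/def2-TZVP//B3LYP-D3(BJ)/def2-SVP gives a barrier, counted from the separated molecules, that is 1.8 kcal/mol higher, in electronic energy in the gas phase.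

A different functional comes next: what does M06-2X/6-31G(d) give? Its single point yields a 29.4 kcal/mol barrier above the separated molecules, in electronic energy at M06-2X/6-31G(d)//B3LYP-D3(BJ)/def2-SVP in the gas phase. The step carries a reaction energy of -54.1 kcal/mol between the separate, relaxed molecules of the two sides, in electronic energy at M06-2X/6-31G(d)//B3LYP-D3(BJ)/def2-SVP in the gas phase. Against the reference, with B3LYP-D3(BJ)/def2-SVP as the reference, M06-2X/6-31G(d)//B3LYP-D3(BJ)/def2-SVP gives a barrier, counted from the separated molecules, that is 13.3 kcal/mol higher, in electronic energy in the gas phase.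

What happens with a second basis set for that functional? On the same structures, M06-2X/6-311+G(d,p) yields a 29.6 kcal/mol barrier above the separated molecules, in electronic energy at M06-2X/6-311+G(d,p)//B3LYP-D3(BJ)/def2-SVP in the gas phase. For the whole step it has a reaction energy of -55.1 kcal/mol between the separate, relaxed molecules of the two sides, in electronic energy at M06-2X/6-311+G(d,p)//B3LYP-D3(BJ)/def2-SVP in the gas phase. Once again the shift has to be asked for. With B3LYP-D3(BJ)/def2-SVP as the reference, M06-2X/6-311+G(d,p)//B3LYP-D3(BJ)/def2-SVP gives a barrier, counted from the separated molecules, that is 13.5 kcal/mol higher, in electronic energy in the gas phase.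

One name remains, ωB97X-D/def2-TZVP. Its single point yields a 27.6 kcal/mol barrier above the separated molecules, in electronic energy at ωB97X-D/def2-TZVP//B3LYP-D3(BJ)/def2-SVP in the gas phase. The two sides of the step stand apart by a reaction energy of -51.1 kcal/mol between the separate, relaxed molecules of the two sides, in electronic energy at ωB97X-D/def2-TZVP//B3LYP-D3(BJ)/def2-SVP in the gas phase. What is the shift here? With B3LYP-D3(BJ)/def2-SVP as the reference, ωB97X-D/def2-TZVP//B3LYP-D3(BJ)/def2-SVP gives a barrier, counted from the separated molecules, that is 11.5 kcal/mol higher, in electronic energy in the gas phase.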